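`Brc1ccc(/[CH:6]=[CH:8]/[O:2][CH2:9][C:5]#[CH:7])cc1`

Which bonds change in this reaction, and what does its barrier come to?

The ring of six reacting atoms at the saddle point runs through C6, C8, O2, C9, C5 and C7 and closes on C6, in the reaction `Brc1ccc(/[CH:6]=[CH:8]/[O:2][CH2:9][C:5]#[CH:7])cc1>>Brc1ccc([C@H:6]([CH:7]=[C:5]=[CH2:9])[CH:8]=[O:2])cc1`. The step drawn here, read from left to right, is a propargyl Claisen-type [3,3]-sigmatropic rearrangement to an allene.

Take the reactant along its chain. A benzene ring carries bromine at one position and, opposite it, the vinyl carbon C6, which bears one hydrogen. C6 is joined by a double bond to C8, which also bears one hydrogen. As drawn, the benzene ring on C6 and the oxygen O2 on C8 stand trans across that double bond. O2 is an ether oxygen, and its second bond goes to C9, a methylene carbon. C9 is attached to C5, and C5 is joined by a triple bond to C7, the alkyne end, which bears one hydrogen. C6 and C7 therefore lie at the two ends of a chain of six atoms within one molecule. The bromine and the benzene ring stand outside the reacting atoms.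

Now the changes, bond by bond. C6-C7 forms, a new carbon-carbon bond between the vinyl carbon and the alkyne end. O2-C9 breaks, and the ether link is lost. C8-O2 rises to a double bond. C6-C8 drops to a single bond. C9-C5 rises to a double bond. C5-C7 drops from a triple bond to a double bond.

In the product, `[CH2:9]=[C:5]=[CH:7][C@H:6]([CH:8]=[O:2])c1ccc(Br)cc1`, C6 is a stereocentre bearing its hydrogen, the benzene ring, C7 and C8. C8 and O2 make up an aldehyde group, and C7, C5 and C9 make up an allene with a methylene end at C9.

Counted from the reactant at its lowest located minimum; in this class one molecule passes through the saddle point; all at B3LYP-D3(BJ)/def2-SVP in the gas phase, the geometries and harmonic frequencies too. Zero-point energy is what a molecule's vibrations keep at absolute zero; a barrier takes in its change from starting point to saddle point. In electronic energy 26.8 kcal/mol, with zero-point energy 24.7 kcal/mol: this reaction's correction comes to -2.1 kcal/mol. 177 reactions counted for the class: a median correction of -1.8 kcal/mol, four in five between -2.0 kcal/mol and -1.1 kcal/mol. For a further reaction of the class: its electronic barrier less 1.8 kcal/mol, margin 0.7 kcal/mol: enough in at least four of five counted reactions. What the median correction gives here, 25.0 kcal/mol, misses the computed 24.7 kcal/mol by 0.3 kcal/mol: inside the margin.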